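At the reactant end of the path, before any bond has started to change, there are still two separate molecules, and the whole change reads `C=CC[N+:5](=[CH2:2])[O-:6].CO/[CH:1]=[CH:3]/C>>C=CC[N:5]1[CH2:2][C@H:1](OC)[C@@H:3](C)[O:6]1`.

The step drawn here, read from left to right, is a 1,3-dipolar cycloaddition of a nitrone to an alkene.

Start with the nitrone, `C=CC[N+:5](=[CH2:2])[O-:6]`. The part of it that reacts runs over three atoms: the methylene carbon C2, the nitrogen N5 and the oxygen O6. As drawn, C2 is joined to N5 by a double bond, and O6 is joined to N5 by a single bond. N5 carries the formal plus charge and O6 the formal minus charge. C2 bears two hydrogens and nothing else. The third group on N5 is an allyl group, attached through its methylene carbon. The double bond at the far end of that allyl group is drawn unchanged in the product, and it stays out of the reaction.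

The other molecule is the alkene `CO/[CH:1]=[CH:3]/C`. C1 and C3 are joined by a double bond, with the methoxy group and the methyl group drawn trans across it. C1 carries the methoxy group and one hydrogen. C3 carries the methyl group and one hydrogen. Each alkene carbon therefore has one substituent, and the two ends differ.

Now the bonds. Two bonds form, one at each end of the alkene. C2-C1 forms between the methylene carbon of the nitrone and the alkene carbon bearing the methoxy group. O6-C3 forms between the nitrone oxygen and the alkene carbon bearing the methyl group. C2-N5 drops to a single bond, and C1-C3 drops to a single bond.

The product is `C=CC[N:5]1[CH2:2][C@H:1](OC)[C@@H:3](C)[O:6]1`. A ring of five atoms closes, running from N5 to C2, C1, C3 and O6, and back to N5. Both formal charges are gone from the drawing. The allyl group remains on N5, the methoxy group on C1 and the methyl group on C3, and C1 and C3 are now drawn as stereocentres. C2 stands in the ring as a methylene group between N5 and C1. All the atoms of the two molecules end up in this one product.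

At the saddle point the reacting atoms form a ring of five atoms, and the step is exo. Endo and exo go by the alkene's methyl group here, and not by its ether group.

At B3LYP-D3(BJ)/def2-SVP in the gas phase: electronic energies, counted from the complex of the two partners; a bond's progress is the share made of its change in Wiberg bond order between the path's two ends. 15.6 kcal/mol is the barrier, -24.0 kcal/mol the reaction energy. The saddle point has C2-C1 at 2.15 Å (bond order 0.40) and O6-C3 at 2.13 Å (bond order 0.33). The 415 steps of its class, computed alike, have a median of 39% for how far the two forming bonds have come at the saddle point, and eight of ten lie between 30% and 42%; here it is 39% on the mean: this step lies inside that span. Cut in two at their median reaction energy, -20.9 kcal/mol, these steps part so: the more downhill half has its saddle points at a median of 37%, the other half at 41%: in this class the bonds have come less far at the saddle points of the more downhill steps; this step is of the more downhill half. Three classes, computed alike and ordered by their median reaction energies, each with that median and, behind it, the median of how far the bonds have come at its saddle points: 222 steps of the kind a diimide reduction of an alkene: -71.4 kcal/mol, 21%; this step's own class, 415 steps: -20.9 kcal/mol, 39%; 34 steps of the kind a [2+2] cycloreversion of a beta-lactam to an alkene and an isocyanate: +13.8 kcal/mol, 66%. On a next step of this step's class allow for 9 points to either side of the class's median: eight of ten or more of its steps lie within that; less far the more downhill that next step is.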